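The starting molecule `[H]/[N:7]=[C:8](\[O:4][CH:2]=O)[CH3:1]` carries three groups on the carbon C8: the imine nitrogen N7, which bears one hydrogen, the methyl carbon C1 with the hydrogen H1, and the oxygen O4. On the other side of O4 sits the formyl carbon C2, which holds a carbonyl oxygen and a hydrogen of its own.

What must happen to reach `[NH:7]1[C:8](=[O:4])[CH2:1]1` and `O=[CH2:2]`? The products contain a ring of three atoms, N7, C8 and C1, so the bond C1-N7 forms. The formyl group leaves as a separate molecule, so O4-C2 breaks. That molecule has picked up H1: C1-H1 breaks and C2-H1 forms. In the drawn structures C8-N7 drops to a single bond and C8-O4 rises to a double bond.

How are the reacting atoms arranged at the saddle point? There they form a ring of six atoms, through which H1 passes from C1 to C2.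

Four bonds are made or broken in the same step, and a ring of three atoms closes. How high is the barrier, and how does the number move when the energy is taken at another level?

An energy needs its convention, and for everything below the level is B3LYP-D3(BJ)/def2-SVP in the gas phase and the energies are given in electronic energy, unless something else is named; a barrier is counted from the minimum at the reactant end of the path.

For the climb to the saddle point the calculation gives a barrier in electronic energy above the minimum at the reactant end of the path at B3LYP-D3(BJ)/def2-SVP in the gas phase that comes to 90.5 kcal/mol. Where do the products lie? Across the step the calculation gives a reaction energy in electronic energy between the minima at the two ends of the path at B3LYP-D3(BJ)/def2-SVP in the gas phase that comes to 52.5 kcal/mol.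

What does the next level say? Its single points give a barrier in electronic energy above the minimum at the reactant end of the path at M06-2X/def2-TZVP//B3LYP-D3(BJ)/def2-SVP in the gas phase that comes to 100.2 kcal/mol. As for the shift, set against B3LYP-D3(BJ)/def2-SVP, M06-2X/def2-TZVP//B3LYP-D3(BJ)/def2-SVP raises the barrier, counted from the minimum at the reactant end of the path, by 9.7 kcal/mol, both in electronic energy in the gas phase. For the two ends of the path the calculation gives a reaction energy in electronic energy between the minima at the two ends of the path at M06-2X/def2-TZVP//B3LYP-D3(BJ)/def2-SVP in the gas phase that comes to 51.1 kcal/mol.

And the third level? Here the calculation gives a barrier in electronic energy above the minimum at the reactant end of the path at ωB97M-V/def2-TZVP//B3LYP-D3(BJ)/def2-SVP in the gas phase that comes to 97.6 kcal/mol. Across the step it gives a reaction energy in electronic energy between the minima at the two ends of the path at ωB97M-V/def2-TZVP//B3LYP-D3(BJ)/def2-SVP in the gas phase that comes to 51.7 kcal/mol. As for the shift of the barrier, set against B3LYP-D3(BJ)/def2-SVP, ωB97M-V/def2-TZVP//B3LYP-D3(BJ)/def2-SVP raises the barrier, counted from the minimum at the reactant end of the path, by 7.1 kcal/mol, both in electronic energy in the gas phase.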